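`C[N-:4][N+:8]#[C:2]C(F)(F)F.C[CH:5]=[CH2:9]>>C[N:4]1[N:8]=[C:2](C(F)(F)F)[CH2:9][C@@H:5]1C`

`C[N-:4][N+:8]#[C:2]C(F)(F)F.CC(=O)O[CH:5]=[CH2:9]>>CC(=O)O[C@@H:5]1[N:4](C)[N:8]=[C:2](C(F)(F)F)[CH2:9]1`

Taken from left to right as drawn, the one reaction is a 1,3-dipolar cycloaddition of a nitrile imine to an alkene and so is the other.

The single change between the two structures is the group on C5: a methyl group in the methyl member, and an acetoxy group, bonded through its oxygen, in the acetoxy member. In each member the left-hand side holds two molecules. One is the nitrile imine, in which C2 bears a trifluoromethyl group and is triply bonded to N8; N8 carries the positive formal charge and is joined to N4, the nitrogen that bears a methyl group and the negative formal charge. The other is the alkene, with C5 double-bonded to the methylene carbon C9. The right-hand side of each member holds one molecule, a five-membered ring of N4, N8, C2, C9 and C5, with neither formal charge left. In both members, C2-C9 forms and N4-C5 forms. Neither reaction as drawn breaks a bond: C2-N8 drops to a double bond and C9-C5 drops to a single bond. On each side the varied group stands directly on C5, an atom whose bonds change: on the left on the alkene carbon, on the right on the ring carbon that carries the new bond to N4.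

The structures of reactants and products were optimised once, at B3LYP-D3(BJ)/def2-SVP, and their harmonic frequencies come from that level too; only the kind of energy changes; level and medium stay B3LYP-D3(BJ)/def2-SVP and the gas phase; two reaction energies within 1.0 kcal/mol of each other are too close to call; otherwise the more negative one is named as the lower; either member's reaction energy is a difference between the separate, relaxed molecules of the two sides: right-hand side less left-hand side; each free energy is that of ideal gases at 1 atm and 298.15 K; both reactions join two molecules into one; the entropy lost with the free motion of two molecules enters only the free energy, with a plus sign.

For the reaction energy in electronic energy the calculation returns -71.5 kcal/mol for the methyl member and -74.3 kcal/mol for the acetoxy member; the two differ by 2.8 kcal/mol, with the acetoxy member the lower.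

In free energy the reaction energy of the methyl member is -51.3 kcal/mol and that of the acetoxy member -53.4 kcal/mol; the acetoxy member's reaction energy is the lower of the two, by 2.1 kcal/mol.

On paper, the acetoxy member's reaction forwards and the methyl member's backwards add up to an exchange, whose energy is the acetoxy member's reaction energy less the methyl member's.

Between electronic energy and free energy the shifts in reaction energy are +20.2 kcal/mol for the methyl member, +20.9 kcal/mol for the acetoxy member; that takes the difference from -2.8 kcal/mol to -2.1 kcal/mol: a change of 0.7 kcal/mol.

For 149 pairs from 178 reactions of the class, this change of the kind of energy shifts a reaction energy by 19.2 kcal/mol and the difference within a pair by 0.4 kcal/mol, median sizes; in eight pairs out of ten the difference changes by at most 0.8 kcal/mol; a lower member can be named in electronic energy in 101 pairs: in free energy the same member is lower in 93, the other in none, and the call is too close in 8; this pair is part of that count.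

On a further pair from this class, the difference in electronic energy is kept as the estimate in free energy, with 0.8 kcal/mol either way covering eight cases out of ten; of the 101 ranked pairs the ranking survives in 93; the 0.4 kcal/mol of a difference compares with 19.2 kcal/mol for a reaction energy on its own: at least double; the accuracy of the harmonic treatment is not what these counts test.

Carried over unchanged, this pair's difference would be off by 0.7 kcal/mol, within the 0.8 kcal/mol allowed; the ranking is the same both times: the acetoxy member lies lower in electronic energy and in free energy.

How often such an estimate holds was counted on some computed cases of the class; for further cases it may hold less often.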